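How high is the barrier for this step, `C[Si](C)(C)c1ccc[c:4]([N:3]=[N+:7]=[N-:8])[n:1]1>>C[Si](C)(C)c1ccc[c:4]2[n:3][n:7][n:8][n:1]12`, and what does its transition state look like?

On seeing the structures, the forecaster thought that the azide chain would bend round and curl into a new ring on the pyridine. The step drawn here, read from left to right, is an azide-tetrazole ring closure. Let us read the drawing slowly, with no numbers yet. N1 is the ring nitrogen of the pyridine, and C4 is the ring carbon beside it that carries the azide chain through N3. The chain runs on from N3 through N7 to its end atom N8. The trimethylsilyl group stands on the other ring carbon beside N1. N1-N8 forms. The product carries a five-membered ring fused to the six-membered ring.

Now follow the forecaster's reasoning, one thought at a time. The forecaster reasoned that the electrons of the new bond would come largely from the lone pair on N1. It pictured N8 as the negative end of the azide dipole, and it reasoned that the pair would be pushed there. The forecaster thought that an electron-poor pyridine ring would make N1 a reluctant donor. To the forecaster that reluctance would keep the barrier up. The forecaster expected the trimethylsilyl group to donate weakly into the ring and to help the closure. It also expected the group to stand in the way of N8, and it judged that the group would on balance add to the barrier. For the transition state, the forecaster expected a forming bond still incomplete and an azide already bent. It concluded that the transition state would stand midway between the open and the closed form. From all this the forecaster guessed one value for the barrier and one value for the length of N1-N8.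

Now turn to the calculation, and begin with the path itself. The path has a single stage, and its saddle point has a single imaginary frequency of 257i cm-1. Next comes the bond that the whole step is about. The optimised saddle point has N1-N8 at 2.06 Å at the transition state. The forecast of 1.95 Å for N1-N8 was 0.11 Å too short, which counts as a hit. At the other end of the path, the same bond appears as N1-N8 at 1.35 Å at the product end of the path.

How far have the bonds come by the transition state? The charges are IAO charges and the bond orders are of Wiberg's kind, in the IAO basis, at B3LYP-D3(BJ)/def2-SVP. Side by side, the optimised structure has a bond order of 0.39 for N1-N8 at the transition state, a bond order of 1.15 for C4-N3 and a bond order of 2.12 for N7-N8. N1-N8 has made 32% of its change in bond order. As to where the saddle point lies on the path, the blind forecast that the transition state would be central does not hold: the saddle point is early. The two atoms of the new bond can also be followed by their charges. The calculation has a charge of -0.33 e on N1 at the reactant end of the path, and beside it a charge of -0.20 e on N1 at the transition state. At the other atom stand a charge of -0.14 e on N8 at the reactant end of the path and a charge of -0.09 e on N8 at the transition state.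

Energies enter only now. The setting, unless another is named: electronic energy, ωB97M-V/def2-TZVP//B3LYP-D3(BJ)/def2-SVP, the gas phase, with a barrier measured from the reactant at its lowest located minimum. How does the closed form stand against the open one? The calculation has a -9.9 kcal/mol reaction energy at ωB97M-V/def2-TZVP//B3LYP-D3(BJ)/def2-SVP in the gas phase, in electronic energy, between the reactant and the product, each at its lowest located minimum. Then the climb. A first figure for it is a barrier of 18.0 kcal/mol at B3LYP-D3(BJ)/def2-SVP in the gas phase, in electronic energy, above the reactant at its lowest located minimum. Does a surrounding medium matter for that figure? At B3LYP-D3(BJ)/def2-SVP, in electronic energy, the SMD (solvation model based on density) continuum model of acetonitrile in place of the gas phase lowers the barrier, counted from the reactant at its lowest located minimum, by 1.8 kcal/mol. Turning to toluene, at B3LYP-D3(BJ)/def2-SVP, in electronic energy, the SMD (solvation model based on density) continuum model of toluene in place of the gas phase lowers the barrier, counted from the reactant at its lowest located minimum, by 1.2 kcal/mol. Back in the setting named above, the climb comes out as a barrier of 18.2 kcal/mol at ωB97M-V/def2-TZVP//B3LYP-D3(BJ)/def2-SVP in the gas phase, in electronic energy, above the reactant at its lowest located minimum. The blind forecast of 24.0 kcal/mol for the barrier in electronic energy above the reactant at its lowest located minimum at ωB97M-V/def2-TZVP//B3LYP-D3(BJ)/def2-SVP in the gas phase was 5.8 kcal/mol too high.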